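`C[C:3]#[N+:4][CH-:9][C:2](F)=[CH2:8]>>C[C:3]1=[N:4][CH:9]=[C:2](F)[CH2:8]1`

`C[C:3]#[N+:4][CH-:9][C:2](C(F)(F)F)=[CH2:8]>>C[C:3]1=[N:4][CH:9]=[C:2](C(F)(F)F)[CH2:8]1`

Taken from left to right as drawn, the one reaction is a 1,5-electrocyclisation of a C-vinyl nitrile ylide and so is the other.

The fluoro member carries a fluorine atom on C2, and the trifluoromethyl member carries a trifluoromethyl group there; that is the single change between the two reactions. In the trifluoromethyl member, the group's own carbon is bonded to C2 and holds the three fluorines. On the left-hand side of each reaction stands an open chain: C3 bears a methyl group and is triple-bonded to N4, N4 is bonded to C9, C9 to C2, and C2 is double-bonded to the methylene end C8. N4 has a positive formal charge and C9 a negative one. On the right-hand side stands a five-membered ring with no formal charges. The bond that the right-hand side has and the left-hand side lacks is C3-C8, the same in both reactions, and it closes that ring. No bond is gone outright. C3-N4 is triple on the left and double on the right, C2-C8 drops to a single bond, and C9-C2 rises to a double bond. The changed group stands on C2 on both sides. That atom is one whose bonds change, in C2-C8 and C9-C2, and it stands next to C8, one end of the new bond.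

For both members the reaction energy is taken between the reactant and the product, each at its lowest located minimum, right-hand side less left-hand side; the reaction energies compared are electronic ones, for the gas phase; lower means further towards the negative; at 1.0 kcal/mol or less apart, two reaction energies are too close to call; the four numbers rest on the structures optimised at B3LYP-D3(BJ)/def2-SVP.

The fluoro member has a reaction energy of -35.2 kcal/mol at B3LYP/def2-SVP, the trifluoromethyl member one of -41.9 kcal/mol, so that the trifluoromethyl member lies 6.7 kcal/mol lower.

At B3LYP-D3(BJ)/def2-SVP, -36.7 kcal/mol is computed as the reaction energy of the fluoro member, -42.5 kcal/mol as that of the trifluoromethyl member; the trifluoromethyl member's reaction energy is the lower of the two, by 5.8 kcal/mol.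

The trifluoromethyl member's reaction energy less the fluoro member's equals the energy of an exchange on paper, in which the trifluoromethyl member's reaction runs forwards and the fluoro member's backwards.

As the level changes, the fluoro member's reaction energy shifts by -1.5 kcal/mol, the trifluoromethyl member's by -0.6 kcal/mol: the difference goes from -6.7 kcal/mol to -5.8 kcal/mol, a change of 0.9 kcal/mol.

In this class, where 112 pairs of 98 reactions are counted, a reaction energy shifts by 0.9 kcal/mol in the median, a difference by 0.5 kcal/mol (sizes only); eight in ten differences change by 1.0 kcal/mol at most; 85 pairs can be ranked at B3LYP/def2-SVP, and at B3LYP-D3(BJ)/def2-SVP the ranking is unchanged in 77, reversed in none and lost, as too close, in 8; this pair is part of that count.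

For a pair of the class that was not counted, the difference at B3LYP/def2-SVP is kept as the estimate at B3LYP-D3(BJ)/def2-SVP, with 1.0 kcal/mol either way covering eight cases out of ten; of the 85 ranked pairs the ranking survives in 77; for a single reaction energy the median shift is 0.9 kcal/mol, above the difference's 0.5 kcal/mol yet under two times that; agreement between the two settings is counted; the accuracy of either level is a separate matter.

For this pair the rule is off by 0.9 kcal/mol, a miss within the 1.0 kcal/mol that covers eight pairs in ten; at B3LYP/def2-SVP as at B3LYP-D3(BJ)/def2-SVP, the lower reaction energy belongs to the trifluoromethyl member.

How often such an estimate holds was counted on some computed cases of the class; for further cases it may hold less often.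

B3LYP-D3(BJ)/def2-SVP puts the reaction energies too high: on the same geometries ωB97M-V/def2-TZVP gives -45.7 kcal/mol for the fluoro member and -52.3 kcal/mol for the trifluoromethyl member.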